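`C[C:10]([CH3:9])=[C:4](C)[N-:1][N+:5]#[C:7]C1OCCO1`

You have to make H9-C7 and break H9-C9 in `C[C:10]([CH3:9])=[C:4](C)[N-:1][N+:5]#[C:7]C1OCCO1>>C[C:10](=[CH2:9])/[C:4](C)=[N:1]\[N:5]=[CH:7]\C1OCCO1`.

As drawn, from left to right, this step is a [1,6] shift of hydrogen from a methyl group, cis to the dipole on the far carbon of the vinyl group, to the nitrile carbon of an N-vinyl nitrile imine, giving an azine. This shift is one of two rival steps of this nitrile imine, and this calculation does not show it to beat the other, ring closure to a 4H-pyrazole.

What is the reactant? It is a neutral molecule with two formal charges on neighbouring atoms: N1 carries the negative charge and N5 the positive one. N5 is triply bonded to C7, and C7 bears a five-membered ring with two oxygens, joined through the ring carbon that lies between them. N1 is bonded to C4, which bears a methyl group and is double-bonded to C10. C10 carries two methyl groups, and one of them is C9, the carbon that holds H9.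

Where does H9 end up? On C7, which in the product bears the former H9 and the ring carbon and is double-bonded to N5. C9 becomes a methylene end, as C9-C10 rises to a double bond. C10-C4 drops to a single bond. C4-N1 rises to a double bond. The product carries no formal charges.

Counted from the reactant at its lowest located minimum: electronic energies, gas phase, geometries from B3LYP-D3(BJ)/def2-SVP throughout. 27.3 kcal/mol at M06-2X/def2-TZVP, 25.6 kcal/mol at ωB97M-V/def2-TZVP: this step's barrier moves by -1.7 kcal/mol between the two. Computed alike, 99 steps of its class show a median move of -1.9 kcal/mol; eight of ten moves range from -3.8 kcal/mol to -1.4 kcal/mol: this step lies inside that span. For a next step computed alike, put the ωB97M-V/def2-TZVP barrier at the M06-2X/def2-TZVP barrier plus the class's median, allowance 1.9 kcal/mol: no fewer than eight of ten counted steps lay within the allowance. Left as it stands, this step's 27.3 kcal/mol at M06-2X/def2-TZVP lies 1.7 kcal/mol from its barrier at ωB97M-V/def2-TZVP; the class's median added gives a sum of 25.4 kcal/mol, 0.2 kcal/mol away: within the allowance. This step belongs to the 99 steps counted.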